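`COC(=O)[CH:5]=[N+:3]=[N-:1].COC[CH:7]=[CH2:4]`

An ester group sits on C5 and a methoxymethyl group sits on C7 in the step drawn as `COC(=O)[CH:5]=[N+:3]=[N-:1].COC[CH:7]=[CH2:4]>>COC[C@H:7]1[N:1]=[N:3][C@@H:5](C(=O)OC)[CH2:4]1`. C4, the other reacting carbon, is a methylene end.

The step drawn here, read from left to right, is a 1,3-dipolar cycloaddition of a diazo compound to an alkene.

What are the two molecules on the left? One is the diazo ester `COC(=O)[CH:5]=[N+:3]=[N-:1]`. Its reacting atoms form the chain C5, N3, N1, with a positive formal charge on N3 and a negative formal charge on N1. The other is the alkene `COC[CH:7]=[CH2:4]`, an allyl ether whose double bond is C4-C7.

What stands on the right? The product `COC[C@H:7]1[N:1]=[N:3][C@@H:5](C(=O)OC)[CH2:4]1` is a single molecule with a ring of five atoms: two adjacent nitrogens, N1 and N3, and three carbons, C4, C5 and C7. It carries no formal charges. C5 and C7 are stereocentres in it, and each is drawn with a definite configuration.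

Which bonds are new? Two bonds form, C5-C4 and N1-C7. The labels give the pairing: the terminal nitrogen N1 meets C7, the carbon with the methoxymethyl group, and C5, the carbon with the ester group, meets the methylene end C4.

Which bonds lose their double character? C4-C7 drops to a single bond, and C5-N3 drops to a single bond.

The level is B3LYP-D3(BJ)/def2-SVP in the gas phase, for geometries and harmonic frequencies too; a reaction energy here is the product side's energy less the reactant side's, taken between the separate, relaxed molecules of the two sides; the class is one in which two molecules become one; 298.15 K, every species an ideal gas at 1 atm. The correction of this step is +18.2 kcal/mol: its reaction energy is -29.5 kcal/mol in electronic energy and -11.3 kcal/mol in free energy. The entropy term alone comes to +14.4 kcal/mol: the product is one molecule where two moved and turned freely, and that motion is now vibration; beside the entropy term stands +3.8 kcal/mol of zero-point energy and thermal enthalpy. Over all 22,021 computed steps in which two molecules become one, whatever their class, none larger than 28 non-hydrogen atoms, the corrections centre on a median of +18.1 kcal/mol, with four in five between +16.1 kcal/mol and +19.7 kcal/mol; where no class is known, add 18.1 kcal/mol to the electronic reaction energy and keep a margin of 2.0 kcal/mol. That margin comes from the classes counted, most of them cycloadditions, and does not hold for every class: many steps that join two molecules add only about 15 kcal/mol. Counting this class alone, 719 steps give a median correction of +18.4 kcal/mol, four in five between +17.2 kcal/mol and +19.5 kcal/mol; this step's own correction lies inside that range. With the class known, add 18.4 kcal/mol to a further step's electronic reaction energy to get the one in free energy, with a margin of 1.2 kcal/mol, as far as that range reaches from the median; both margins are on the correction between the two kinds of energy, neither on the level's own error. Here the rule by the count of molecules yields -11.4 kcal/mol and the calculation -11.3 kcal/mol: a gap of 0.1 kcal/mol, inside that rule's margin of 2.0 kcal/mol. By the class's rule the estimate is -29.5 kcal/mol plus 18.4 kcal/mol, or -11.1 kcal/mol: a gap of 0.2 kcal/mol to the computed -11.3 kcal/mol, inside that rule's margin of 1.2 kcal/mol; the nearer estimate is the coarser one.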